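A: The forecaster saw the structures and the bonds that change, and it saw no number of the calculation. The step it faced was `O(c1ccccc1)C[C@H](Oc1ccc(Cl)cc1)[C@@](OCC(F)(F)F)([NH+:9]1CCCC1)[O-:2].c1c[nH:7][c:5](cc1)=[O:6]>>FC(F)(CO[C@]([OH:2])([C@@H](Oc1ccc(Cl)cc1)COc1ccccc1)[N:9]1CCCC1)F.[n:7]1[c:5]([OH:6])cccc1`
B: What kind of step is that?
A: As drawn, the step is a proton relay by way of 2-pyridone which converts a zwitterionic tetrahedral adduct into the neutral form.
B: What can be read off the structures themselves?
A: In the substrate N9 carries H9 and a positive formal charge, and O2 carries a negative one. The carbon that bears O2 also bears N9 and the oxygen of the trifluoroethoxy group, so both charges sit on atoms joined to one carbon. N9 stands in a five-membered ring. The pyridone has a six-membered ring, in which N7 carries H7 and O6 is drawn double-bonded to C5. On the product side O2 bears the former H7 and O6 bears the former H9. So O2-H7 and H9-O6 form, while N9-H9 and N7-H7 break.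
B: How did the forecaster get from that to an energy?
A: The forecaster reasoned that the separated charges would be poorly stabilised in the gas phase. It expected the reactants to lie high in energy for that reason.
B: And the motion of the atoms?
A: The forecaster assumed that the contact from H7 to O2 would be short and strong in the reactants. It expected H9 to be well placed toward O6. The forecaster reasoned that the ring of the two contacts should need little reorganisation and that mostly light protons should move. The forecaster thought that zero-point loss in the stretching modes would erode the barrier further. The forecaster concluded that all of this should keep the barrier down.
B: Which proton did it put where?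
A: The forecaster reasoned that the strongly basic O2 would drive the transfer of H7. It expected N7-H7 to be clearly stretched. The forecaster judged that O6 would become basic only as N7 lost its proton. It expected H9 to stay closer to N9 than to O6.
B: Now the calculation. What is the barrier?
A: For the energies, gas-phase free energy (1 atm, 298 K, low modes after Grimme) is meant, measured from the minimum on the reactant side; at the start of the path the molecules form one complex. Behind energies and structures stands a neural network potential named OrbMol v2. The step faces a 3.3 kcal/mol barrier. The blind guess of 2.5 kcal/mol for the barrier lay 0.8 kcal/mol too low. Just one starting conformer and arrangement of the partners was followed.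
B: And the energy between the two sides?
A: This step shows a reaction energy that comes to -0.8 kcal/mol from start to end of the path, where the products stay together as one complex.
B: Then the bonds that break. What do they measure?
A: The optimised structures give N9-H9 of length 1.05 Å in the path's first minimum and N7-H7 measuring 1.04 Å at the start of the path. Next comes N7-H7 measuring 1.29 Å at the saddle. The guess of 1.30 Å for N7-H7 was 0.01 Å too long. N9-H9 at the transition state, 1.22 Å, is shorter than N7-H7, 1.29 Å.
B: What else describes these bonds?
A: The bond orders are Wiberg's, computed with GFN2-xTB. The two bonds that break show a bond order of 0.43 for N7-H7 at the saddle point and a bond order of 0.50 for N9-H9. The two that form show a bond order of 0.44 for O2-H7 and a bond order of 0.37 for H9-O6. The carbon-oxygen bond of the pyridone shows a bond order of 1.33 for O6-C5.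
B: And the lengths of the two new bonds?
A: They appear as O2-H7 measuring 1.00 Å at the end of the path and H9-O6 measuring 1.00 Å at the path's end. H9-O6 at the saddle point, 1.28 Å, is longer than O2-H7, 1.20 Å. The blind guess of 1.45 Å for H9-O6 at the saddle lay 0.17 Å too long. The potential was fitted to ωB97M-V with def2-TZVPD. One shift fitted to DFT on similar steps lowered the energy of the saddle point by three tenths of a kcal/mol.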